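Two molecules meet here: `[CH:7]#[N+:9][S-:3]` and `C[C:4](C)=[CH:8]c1ccccc1`. In the smaller one, C7 bears a single hydrogen and is joined to N9, which carries a positive formal charge, and S3 at the far end carries a negative one. In the larger one, C4 and C8 share the double bond. C4 bears two methyl groups, while C8 bears a hydrogen and a phenyl group.

Which alkene carbon goes to which end? Two bonds form on each path, one from C7 and one from S3. On one path, drawn as `[CH:7]#[N+:9][S-:3].C[C:4](C)=[CH:8]c1ccccc1>>C[C:4]1(C)[CH:7]=[N:9][S:3][C@@H:8]1c1ccccc1`, C7-C4 forms and S3-C8 forms, which puts the methyl-bearing carbon at carbon. On the other, drawn as `[CH:7]#[N+:9][S-:3].C[C:4](C)=[CH:8]c1ccccc1>>C[C:4]1(C)[S:3][N:9]=[CH:7][C@@H:8]1c1ccccc1`, C7-C8 forms and S3-C4 forms, which puts the methyl-bearing carbon at sulfur. On both paths C4-C8 drops to a single bond. Both products hold a five-membered ring with a carbon-nitrogen double bond.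

What would the structures alone lead one to look for? The forecaster reasoned that the bond to the electrophilic C7 should lead the way. The forecaster expected that a bond from C7 to C4 would leave the growing electron deficiency on C8, where the phenyl ring could spread it. With C7 on C8, the partial positive charge should rest on C4, a tertiary carbon with only alkyl groups. The forecaster judged that the benzylic help would be lost on that path, and that the phenyl ring would stand in the way of C7. The forecaster expected that the path joining C7 to C4 and S3 to C8 would have the lower barrier, and that the benzylic help would set the size of the gap.

Energies are given in electronic energy at ωB97M-V/def2-TZVP//B3LYP-D3(BJ)/def2-SVP in the gas phase, unless something else is named, and a barrier is counted from the separated molecules. As for the two barriers, the blind forecast that the methyl-bearing carbon at carbon path would have the lower barrier does not hold: the barrier in electronic energy above the separated molecules at ωB97M-V/def2-TZVP//B3LYP-D3(BJ)/def2-SVP in the gas phase on the methyl-bearing carbon at sulfur path, 9.9 kcal/mol, is lower than that on the methyl-bearing carbon at carbon path, 12.0 kcal/mol. The blind forecast of 2.0 kcal/mol for the gap by which the methyl-bearing carbon at carbon path would lie below the other, both barriers taken in electronic energy above the separated molecules at ωB97M-V/def2-TZVP//B3LYP-D3(BJ)/def2-SVP in the gas phase, came out 4.1 kcal/mol too large.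

What do the two saddle points look like? One of them shows lengths of 2.19 Å for C7-C4 and 2.97 Å for S3-C8 at the transition state of the methyl-bearing carbon at carbon path. The other shows lengths of 2.20 Å for C7-C8 and 2.88 Å for S3-C4 at the transition state of the methyl-bearing carbon at sulfur path.

How much of each bond is there at these points? The bond orders are of Wiberg's kind, in the IAO basis, at B3LYP-D3(BJ)/def2-SVP. With that measure in hand, C7-C4 stands at 30% of its change in bond order at the transition state of the methyl-bearing carbon at carbon path, and S3-C8 stands at 20% of its change in bond order. Turning to the other saddle point, C7-C8 stands at 30% of its change in bond order at the transition state of the methyl-bearing carbon at sulfur path, and S3-C4 stands at 23% of its change in bond order. On where these points stand along the way, the transition state is early in both paths.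

What separates the two paths in the end? Set side by side, the barrier in electronic energy above the separated molecules at ωB97M-V/def2-TZVP//B3LYP-D3(BJ)/def2-SVP in the gas phase of the methyl-bearing carbon at sulfur path lies 2.1 kcal/mol below that of the methyl-bearing carbon at carbon path. For the verdict, the methyl-bearing carbon at sulfur path is favoured over the methyl-bearing carbon at carbon path, of the paths computed.

And the products? The reaction energy in electronic energy between the separate, relaxed molecules of the two sides at ωB97M-V/def2-TZVP//B3LYP-D3(BJ)/def2-SVP in the gas phase on the methyl-bearing carbon at carbon path, -51.5 kcal/mol, and that on the methyl-bearing carbon at sulfur path, -51.9 kcal/mol, are about the same.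

One more pair of barriers comes from the method that supplied the geometries. It assigns a barrier of 6.1 kcal/mol in electronic energy above the separated molecules at B3LYP-D3(BJ)/def2-SVP in the gas phase on the methyl-bearing carbon at carbon path. Beside that stands a barrier of 5.1 kcal/mol in electronic energy above the separated molecules at B3LYP-D3(BJ)/def2-SVP in the gas phase on the methyl-bearing carbon at sulfur path.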